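Two molecules meet in `C[C:3](O)=[O:4].CC[C:9](=[CH2:6])[CH3:8]>>CC[C:9]([CH2:6][C:3](C)(O)[OH:4])=[CH2:8]`. In the acid `C[C:3](=[O:4])O`, C3 carries a methyl group, a hydroxyl group and the doubly bonded oxygen O4. In the alkene `[CH2:6]=[C:9]([CH3:8])CC`, C9 sits at the centre: it holds an ethyl group, the terminal methylene C6 by a double bond, and the methyl carbon C8, one of whose hydrogens is H8.

Which bonds must change to reach `[CH2:8]=[C:9](CC)[CH2:6][C:3](C)(O)[OH:4]`? C3-C6 forms and O4-H8 forms, while C8-H8 breaks. C6-C9 drops to a single bond, C9-C8 rises to a double bond, and C3-O4 drops to a single bond. The product has two hydroxyl groups on C3, and its double bond now ends at C8.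

What shape does the saddle point take? The atoms C3, O4, H8, C8, C9 and C6 are all involved, and at the transition state the reacting atoms form a ring of six atoms. The geometries were optimised at B3LYP-D3(BJ)/def2-SVP, and the other levels are single points on those geometries.

How high is the barrier at the level of the geometries? A convention comes ahead of any energy: unless something else is named, an energy here is an electronic energy at B3LYP-D3(BJ)/def2-SVP in the gas phase, and a barrier is counted from the separated molecules. The optimised structures yield a barrier in electronic energy above the separated molecules at B3LYP-D3(BJ)/def2-SVP in the gas phase that comes to 36.1 kcal/mol.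

What remains when the dispersion term is left out? The single points then show a barrier in electronic energy above the separated molecules at B3LYP/def2-SVP//B3LYP-D3(BJ)/def2-SVP in the gas phase that comes to 43.4 kcal/mol. Put as a shift, at B3LYP-D3(BJ)/def2-SVP, in electronic energy, the D3(BJ) dispersion term lowers the barrier, counted from the separated molecules, by 7.3 kcal/mol.

What does another level with another basis set say of the same step? Here the calculation finds a barrier in electronic energy above the separated molecules at M06-2X/def2-TZVP//B3LYP-D3(BJ)/def2-SVP in the gas phase that comes to 40.7 kcal/mol. Against the starting value, set against B3LYP-D3(BJ)/def2-SVP, M06-2X/def2-TZVP//B3LYP-D3(BJ)/def2-SVP raises the barrier, counted from the separated molecules, by 4.6 kcal/mol, both in electronic energy in the gas phase.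

And the last level on the same basis set? It has a barrier in electronic energy above the separated molecules at ωB97M-V/def2-TZVP//B3LYP-D3(BJ)/def2-SVP in the gas phase that comes to 42.3 kcal/mol. For this saddle point, set against B3LYP-D3(BJ)/def2-SVP, ωB97M-V/def2-TZVP//B3LYP-D3(BJ)/def2-SVP raises the barrier, counted from the separated molecules, by 6.2 kcal/mol, both in electronic energy in the gas phase.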